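What can be trusted before any energy is known? Only the drawing: `COC[C:7](=[O:2])[C:4](C)(C)[C:5](=[O:8])[O-:6]>>COC[C:7]([O-:2])=[C:4](C)C.[C:5](=[O:8])=[O:6]`. On the left, C4 carries two methyl groups and is bonded to both the carboxylate carbon C5 and the ketone carbon C7. C7 holds O2 and a methoxymethyl group.

The step drawn here, read from left to right, is a loss of carbon dioxide from a beta-keto carboxylate.

What must change? One bond breaks as drawn, C5-C4. O6-C5 rises to a double bond, C4-C7 rises to a double bond, and C7-O2 drops to a single bond. The negative charge stands on O6 on the left and on O2 on the right. C5, O6 and O8 leave as a molecule of carbon dioxide.

How hard should that be? The forecaster reasoned that a strong carbon-carbon bond must break and that charge must be relocated. It judged that the two methyl groups and the release of carbon dioxide would make the step easier than an unsubstituted case. The forecaster expected carbon dioxide formation and enolate delocalization to roughly compensate the lost bond, and it concluded that the step would end downhill in electronic energy.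

A claim about a barrier means nothing until its terms are fixed. Here the level is ωB97M-V/def2-TZVP//B3LYP-D3(BJ)/ma-def2-SVP (with p functions on hydrogen) in a conductor-like polarizable continuum model of water, energies are told in electronic energy and a barrier is measured from the reactant at its lowest located minimum, save where something else is named; the geometries were optimised in that medium too. On those terms, the calculation gives a barrier that comes to 27.4 kcal/mol in electronic energy above the reactant at its lowest located minimum at ωB97M-V/def2-TZVP//B3LYP-D3(BJ)/ma-def2-SVP (with p functions on hydrogen) in a conductor-like polarizable continuum model of water. The blind forecast of 25.0 kcal/mol for the barrier in electronic energy above the reactant at its lowest located minimum at ωB97M-V/def2-TZVP//B3LYP-D3(BJ)/ma-def2-SVP (with p functions on hydrogen) in a conductor-like polarizable continuum model of water turned out 2.4 kcal/mol too low.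

Is that the only number worth quoting for this saddle point? A sceptic should ask what each added term does to it. Zero-point energy is the vibrational energy that a molecule keeps even at absolute zero. Once it is included, the step has a barrier that comes to 24.8 kcal/mol in electronic energy with zero-point energy above the reactant at its lowest located minimum at ωB97M-V/def2-TZVP//B3LYP-D3(BJ)/ma-def2-SVP (with p functions on hydrogen) in a conductor-like polarizable continuum model of water. The next kind to ask about is enthalpy, and here the calculation arrives at a barrier that comes to 25.5 kcal/mol in enthalpy above the reactant at its lowest located minimum at ωB97M-V/def2-TZVP//B3LYP-D3(BJ)/ma-def2-SVP (with p functions on hydrogen) in a conductor-like polarizable continuum model of water. Free energy then brings a barrier that comes to 23.3 kcal/mol in free energy (harmonic, 1 atm) above the reactant at its lowest located minimum at ωB97M-V/def2-TZVP//B3LYP-D3(BJ)/ma-def2-SVP (with p functions on hydrogen) in a conductor-like polarizable continuum model of water.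

What of the low modes, so often the doubtful part of such a term? Their treatment after Grimme yields a barrier that comes to 23.8 kcal/mol in free energy (low modes after Grimme, 1 atm) above the reactant at its lowest located minimum at ωB97M-V/def2-TZVP//B3LYP-D3(BJ)/ma-def2-SVP (with p functions on hydrogen) in a conductor-like polarizable continuum model of water.

And the standard state? The harmonic treatment, taken at the other standard state, has a barrier that comes to 23.3 kcal/mol in free energy (harmonic, 1 M) above the reactant at its lowest located minimum at ωB97M-V/def2-TZVP//B3LYP-D3(BJ)/ma-def2-SVP (with p functions on hydrogen) in a conductor-like polarizable continuum model of water. The Grimme treatment, taken there too, has a barrier that comes to 23.8 kcal/mol in free energy (low modes after Grimme, 1 M) above the reactant at its lowest located minimum at ωB97M-V/def2-TZVP//B3LYP-D3(BJ)/ma-def2-SVP (with p functions on hydrogen) in a conductor-like polarizable continuum model of water.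

One assumption remains to be checked: the zero of the count. Another starting point comes with a barrier that comes to 25.0 kcal/mol in electronic energy above the minimum at the reactant end of the path at ωB97M-V/def2-TZVP//B3LYP-D3(BJ)/ma-def2-SVP (with p functions on hydrogen) in a conductor-like polarizable continuum model of water.

Where does the step lead, once the saddle point is passed? The path closes with a reaction energy that comes to 23.7 kcal/mol in electronic energy between the minima at the two ends of the path at ωB97M-V/def2-TZVP//B3LYP-D3(BJ)/ma-def2-SVP (with p functions on hydrogen) in a conductor-like polarizable continuum model of water. Beside it stands a reaction energy that comes to 23.0 kcal/mol in electronic energy between the minima at the two ends of the path at B3LYP-D3(BJ)/ma-def2-SVP (with p functions on hydrogen) in a conductor-like polarizable continuum model of water. The separated products have a reaction energy that comes to 30.0 kcal/mol in electronic energy between the separate, relaxed molecules of the two sides at ωB97M-V/def2-TZVP//B3LYP-D3(BJ)/ma-def2-SVP (with p functions on hydrogen) in a conductor-like polarizable continuum model of water. The blind forecast of -4.0 kcal/mol for the reaction energy in electronic energy between the separate, relaxed molecules of the two sides at ωB97M-V/def2-TZVP//B3LYP-D3(BJ)/ma-def2-SVP (with p functions on hydrogen) in a conductor-like polarizable continuum model of water turned out 34.0 kcal/mol too low.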